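A: The forecaster pictured a cyano group handed across the backbone in one event. Here is the reactant with its labels: `N#[C:7][CH:8](N)[CH:4](O)[C:5](N)=O`. The cyano carbon C7 sits on C8, which also bears the amino group. C4 bears the hydroxyl group, and C5 is the amide carbon.

B: And what comes out of it?

A: Two molecules, `N/[CH:8]=[CH:4]/O` and `N#[C:7][C:5](N)=O`. C8-C7 breaks, C5-C7 forms, C4-C5 breaks. The reacting atoms C7, C8, C4 and C5 make a ring of four at the transition state.

B: What did the forecaster make of the cost?

A: The forecaster reasoned that C7 would have to bind two carbons at once through its sigma framework. It reasoned that a bond between two saturated carbons would have to be given up with only some help from the neighbouring groups, but it was mistaken to call both carbons saturated, as one breaking bond ends at the amide carbon and the other at the cyano carbon. The amino and hydroxyl groups were expected to support the emerging double bond, and the amide carbonyl was expected to help take up the cyano group. The forecaster concluded that the barrier should lie above what pericyclic reactions usually ask.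

B: And the geometry?

A: The forecaster thought that the migrating group would sit roughly midway between C8 and C5. It expected C4-C5 to be largely loosened at that point, and it expected C8-C7 to be stretched slightly beyond it. With breaking and forming both partly done, the forecaster judged that the transition state would be central.

B: Then the optimised saddle point. Begin with the bond that carries the cyano group.

A: That bond starts with C8-C7 measuring 1.48 Å at the reactant end of the path, and the saddle point has C8-C7 measuring 2.48 Å at the transition state. On this distance, the forecast of 2.10 Å for C8-C7 came out 0.38 Å too short.

B: What about the backbone bond?

A: It begins with C4-C5 measuring 1.55 Å at the reactant end of the path, and the calculation finds C4-C5 measuring 1.59 Å at the transition state. The forecast of 2.05 Å for C4-C5 came out 0.46 Å too long.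

B: How far has each bond come? State your terms.

A: Here by bond order is meant the Wiberg bond order in the IAO basis, by charge the IAO charge, at B3LYP-D3(BJ)/def2-SVP. In those terms C8-C7 has covered 95% of the way to its product bond order at the transition state, and C5-C7 has covered 58% of the way to its product bond order. For the backbone bond, C4-C5 has covered 8% of the way to its product bond order.

B: And averaged?

A: The three forming and breaking bonds have made 54% of their change in bond order on average. As to where the saddle point lies, the blind forecast that the transition state would be central holds: the transition state is central.

B: How high is the climb? Give the convention.

A: For the energies, what follows is electronic energy at M06-2X/def2-TZVP on geometries from B3LYP-D3(BJ)/def2-SVP in the gas phase wherever nothing else is named, with each barrier counted from the minimum at the reactant end of the path. The same geometries give a 66.0 kcal/mol barrier in electronic energy above the minimum at the reactant end of the path at ωB97M-V/def2-TZVP//B3LYP-D3(BJ)/def2-SVP in the gas phase. The fragmentation then has a 67.7 kcal/mol barrier in electronic energy above the minimum at the reactant end of the path at M06-2X/def2-TZVP//B3LYP-D3(BJ)/def2-SVP in the gas phase. Against that value, the blind forecast of 58.0 kcal/mol for the barrier in electronic energy above the minimum at the reactant end of the path at M06-2X/def2-TZVP//B3LYP-D3(BJ)/def2-SVP in the gas phase came out 9.7 kcal/mol too low.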